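The case sets two computed reactions side by side, `N[C:12]1=[CH:9]N[C:6](=O)[O:8]C1>>N[C:12]1([CH:9]2N[C:6]2=O)C[O:8]1` and `[H]/N=[CH:7]\[C:2](N)=[C:3](\C)[CH:4]=O>>C[C:3]#[C:2]N.[H]/N=[CH:7]\[CH:4]=O`, called the first reaction and the second reaction from here on. Do two such barriers keep their order and their distance from each other on the way from electronic energy to free energy?

The drawings come before any number. The first reaction starts from `N[C:12]1=[CH:9]N[C:6](=O)[O:8]C1`, a six-membered ring. Going round it one meets C12, which bears an amino group outside the ring. Then comes C9, joined to C12 by a double bond and carrying one hydrogen. A ring nitrogen with its hydrogen comes next, then the carbonyl carbon C6, the ring oxygen O8, and a methylene group that leads back to C12. C6 stands between a nitrogen and an oxygen and holds its carbonyl oxygen outside the ring. Two bonds form and one breaks. C6-O8 breaks, which opens the six-membered ring between the carbonyl carbon and the ring oxygen. C6-C9 forms, and C9, the nitrogen and C6 now make a three-membered ring that keeps the carbonyl group. C12-O8 forms, and C12, the methylene carbon and O8 make another three-membered ring. C12-C9 drops to a single bond and is the link between the two new rings in `N[C:12]1([CH:9]2N[C:6]2=O)C[O:8]1`. The amino group stays on C12, which in the product holds four single bonds: to the amino nitrogen, to C9, to the methylene carbon and to O8. At the transition state the reacting atoms C6, C9, C12 and O8 form a ring of four atoms.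

The second reaction starts from `[H]/N=[CH:7]\[C:2](N)=[C:3](\C)[CH:4]=O`, an open chain. At one end stands an imine: a nitrogen with one hydrogen, doubly bonded to C7, which carries a hydrogen of its own. C7 is bonded to C2, which bears an amino group. C2 is joined by a double bond to C3, which bears a methyl group, and C3 is bonded to C4, the carbon of an aldehyde group. One bond forms and two break. C2-C7 breaks and C3-C4 breaks, which detaches the imine carbon and the aldehyde carbon from the two central carbons. C4-C7 forms and joins the two detached ends into `[H]/N=[CH:7]\[CH:4]=O`, in which the imine and the aldehyde are bonded directly to each other. C2-C3 rises to a triple bond, and what is left is `C[C:3]#[C:2]N`, an alkyne with the methyl group on C3 and the amino group on C2. At the transition state the reacting atoms C2, C3, C4 and C7 form a ring of four atoms.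

Read off the drawings, the two cases share several features. Each reactant carries an amino group on one carbon of a carbon-carbon double bond, each holds a carbonyl group and a nitrogen with a hydrogen on it, and each passes through a four-atom ring of reacting atoms. Elsewhere the drawings part. One reactant is a ring and the other a chain. One set of reacting atoms includes an oxygen, the other consists of four carbons. One double bond ends single, the other triple. In the terms used for this comparison, the second reaction's one reactant molecule ends as two molecules, the first reaction's stays one; in neither is a hydrogen among the atoms whose bonds form or break.

All barriers here stand at ωB97M-V/def2-TZVP on geometries from B3LYP-D3(BJ)/def2-SVP in the gas phase; each barrier is counted from the minimum at the reactant end of the path. Zero-point and thermal terms come from the frequencies at B3LYP-D3(BJ)/def2-SVP, at 298.15 K. For the first reaction, in kcal/mol: 90.9 in electronic energy, 88.1 with zero-point energy, 87.9 as an enthalpy, 88.5 as a free energy (harmonic, 1 atm), 88.4 as a free energy (low modes after Grimme, 1 M). From electronic energy to free energy, the second reaction's barrier in kcal/mol reads 92.0, 88.4 (zero-point energy added), 88.7 (enthalpy), 88.0 (free energy, harmonic, 1 atm), 88.0 (free energy, low modes after Grimme, 1 M).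

On the zero-point term, zero-point energy shifts the second reaction's barrier by -3.6 kcal/mol and the first reaction's by -2.8 kcal/mol; 0.8 kcal/mol lies between the two steps, and the lower one is the second reaction's. For the passage to free energy the calculation finds that from enthalpy to free energy (harmonic, 1 atm) the first reaction's barrier shifts by +0.6 kcal/mol and the second reaction's by -0.7 kcal/mol; 1.3 kcal/mol lies between the two steps, and the higher one is the first reaction's. Where do the two zero-point steps stand among other computed reactions of their kinds? Against that background, the first reaction's zero-point step, -2.8 kcal/mol, lies between the first and the last tenth of the 5,363 computed reactions in which one molecule stays one: median -2.2 kcal/mol, first and last tenth -3.9 kcal/mol and -0.9 kcal/mol. For its counterpart, the second reaction's zero-point step, -3.6 kcal/mol, lies between the first and the last tenth of the 1,588 computed reactions in which one molecule ends as more: median -4.2 kcal/mol, first and last tenth -6.1 kcal/mol and -2.3 kcal/mol. Moving the standard state from 1 atm to 1 M leaves both free-energy barriers as they are: in each reaction one species goes in and one saddle point comes out. What, then, remains of the sequence in which the two barriers started? At the end of the walk, in electronic energy the second reaction's barrier is the higher by 1.1 kcal/mol; in free energy (low modes after Grimme, 1 M) the first reaction's is, by 0.4 kcal/mol: the order has turned round. The zero-point step is the lower for the reaction whose molecule ends as more, as in 66 of 100 pairs of this kind.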